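`C/[CH:5]=[CH:7]/[CH:6]=[CH:8]/Cl.N#C/[CH:2]=[CH:1]/Cl`

I start with the bonds. C5-C2 forms and C8-C1 forms. These join the two molecules, `C/[CH:5]=[CH:7]/[CH:6]=[CH:8]/Cl` and `N#C/[CH:2]=[CH:1]/Cl`.

Now I place the groups. C5 carries the methyl group. C8 carries a chlorine. On the other molecule C1 carries a chlorine and C2 carries the cyano group. So the methyl-bearing carbon meets the cyano-bearing carbon, and the two chlorine-bearing carbons meet each other.

What happens to the old double bonds? C5-C7 drops to a single bond. C6-C8 drops to a single bond. C2-C1 drops to a single bond. C7-C6 rises to a double bond. I check this against the product, `C[C@@H:5]1[CH:7]=[CH:6][C@H:8](Cl)[C@H:1](Cl)[C@H:2]1C#N`. It is a six-membered carbon ring with one double bond left, and the four substituents sit on four neighbouring ring carbons. Good, the bookkeeping closes.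

At the saddle point the reacting atoms form a ring of six atoms, and its shape is exo. That saddle point and the minima on both sides were optimised at B3LYP-D3(BJ)/def2-SVP. Every other level is a single point on those geometries.

Now I need energies, and a convention comes with them: what follows is electronic energy at B3LYP-D3(BJ)/def2-SVP in the gas phase wherever nothing else is named, with each barrier counted from the separated molecules.

How high is the barrier at the geometry's own level? What does each other level give for the same saddle point? By how much does each differ from the geometry's own level?

I take the geometry's own level as the reference, and the calculation finds a 12.9 kcal/mol barrier in electronic energy above the separated molecules at B3LYP-D3(BJ)/def2-SVP in the gas phase. Next I leave out the dispersion term and get a 25.2 kcal/mol barrier in electronic energy above the separated molecules at B3LYP/def2-SVP//B3LYP-D3(BJ)/def2-SVP in the gas phase. I move on by name to the next level, which returns an 18.6 kcal/mol barrier in electronic energy above the separated molecules at M06-2X/def2-TZVP//B3LYP-D3(BJ)/def2-SVP in the gas phase. The remaining pair differ from each other in basis set only. One of them yields an 11.2 kcal/mol barrier in electronic energy above the separated molecules at PBE0-D3(BJ)/def2-SVP//B3LYP-D3(BJ)/def2-SVP in the gas phase. Its partner yields a 14.2 kcal/mol barrier in electronic energy above the separated molecules at PBE0-D3(BJ)/def2-TZVP//B3LYP-D3(BJ)/def2-SVP in the gas phase.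

The reaction energy is a separate matter. At the geometry's own level the computed result is a reaction energy of -43.4 kcal/mol in electronic energy between the separate, relaxed molecules of the two sides at B3LYP-D3(BJ)/def2-SVP in the gas phase.

Now the shifts, in the same order. On the dispersion term: at B3LYP-D3(BJ)/def2-SVP, in electronic energy, the D3(BJ) dispersion term lowers the barrier, counted from the separated molecules, by 12.3 kcal/mol. Then the next level: set against B3LYP-D3(BJ)/def2-SVP, M06-2X/def2-TZVP//B3LYP-D3(BJ)/def2-SVP raises the barrier, counted from the separated molecules, by 5.7 kcal/mol, both in electronic energy in the gas phase. Then the pair, one at a time: set against B3LYP-D3(BJ)/def2-SVP, PBE0-D3(BJ)/def2-SVP//B3LYP-D3(BJ)/def2-SVP lowers the barrier, counted from the separated molecules, by 1.7 kcal/mol, both in electronic energy in the gas phase. And finally, set against B3LYP-D3(BJ)/def2-SVP, PBE0-D3(BJ)/def2-TZVP//B3LYP-D3(BJ)/def2-SVP raises the barrier, counted from the separated molecules, by 1.4 kcal/mol, both in electronic energy in the gas phase.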